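Methyl groups stand at the edge of both axes examined here. In `COc1ccc(cc1)-c1nc(N)[c:7]([c:8]([cH:3]1)-[c:5]1[c:6](nn(-c2ccccc2)[c:2]1-n1ccnc1)[CH3:4])C#N` (molecule A), that methyl sits on a pyrazole ring, whose carbon C5 is bonded to C8 of a pyridine ring; in `N(C(=O)c1ccc(cc1)S(N1CCCCC1)(=O)=O)c1s[c:14](-[c:18]2occ[cH:16]2)[c:11]([n:13]1)-[c:15]1[cH:10]c(cc[c:9]1[CH3:12])C` (molecule B), it sits on a benzene ring, whose carbon C15 is bonded to C11 of a thiazole ring. Each shows a biaryl-type turn through the plane. Alike at the moving part are the pairing of an azole with a pyridine or benzene ring and the methyl-bearing carbon at the edge of the axis. What differs is the ring that carries this methyl and the azole's contribution: the pyrazole of molecule A presents carbon on both edges of C5, whereas the thiazole of molecule B presents a carbon and a ring nitrogen on the edges of C11. Both geometries and energies rest on a neural network potential, OrbMol v2.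

Molecule A comes first. Of the four atoms beside the axis of molecule A, C6 bears a methyl group, C2 bears an aryl ring, C7 bears a cyano group and C3 bears a hydrogen. The aryl ring on C2 is an imidazole attached through nitrogen, and the pyrazole nitrogen bonded to C2 carries a phenyl group. Which atoms meet when the rings pass through a common plane? In the flat form of molecule A C6 lines up with C3, and C2 with C7. How far does the ring travel on the way? The twist of one ring against the other of molecule A is about 55° in the starting form, 7° at the top of the barrier and about 70° in the final form. At the top of the barrier, where C6 of molecule A meets C3, H4···H3 is down to 1.97 Å.

The benzene ring of molecule B carries a second methyl group on the carbon bonded to C10, away from the axis, and the thiazole carries an amide nitrogen on the carbon between N13 and the sulfur. Around C15-C11 of molecule B, C9 bears a methyl group, C10 bears a hydrogen, C14 bears an aryl ring and N13 is bare. The aryl ring on C14 is a furan, attached through C18. The partners at the edges follow from this arrangement. In the flat form of molecule B C9 lines up with N13, and C10 with C14. In the starting form the twist of one ring against the other of molecule B is about 70°, at the top of the barrier 2°, in the final form about 55°. The torsion C9-C15-C11-C14 of molecule B is -178° at the top of the barrier. Where C9 of molecule B passes N13, the nearest approach is H12···N13 at 2.54 Å. Where C10 of molecule B passes C14, the nearest approach is H10···C18 at 2.23 Å. C14-C18 of molecule B turns as well on the way. The potential mimics ωB97M-V with def2-TZVPD. C15-C11 of molecule B is 1.48 Å in the starting form, 1.49 Å at the top of the barrier and 1.48 Å in the final form.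

How much energy does each passage take? The scale is gas-phase electronic energy, from the starting minimum. The calculation places a 12.0 kcal/mol barrier for molecule A beside a saddle point 6.6 kcal/mol above the start for molecule B. Each barrier comes from one starting conformer only. The step of molecule A ends 1.2 kcal/mol above its start. The end of molecule B lies 1.2 kcal/mol above the start. Each molecule has one located transition state here, and others may exist. The profile also yields 5.4 kcal/mol for the reverse step of molecule B. Reading the drawings alone, which molecule should have the higher barrier, with substituents on both edges of the axis in molecule A and a bare ring nitrogen on one edge in molecule B? The barrier of molecule A is 5.4 kcal/mol higher than that of molecule B. Beyond the axis, molecule A carries an amino group and a methoxyphenyl ring on its pyridine, and molecule B carries a sulfonyl-linked piperidine ring on the benzamide attached to its thiazole. These are different molecules, so a gap in barrier need not come from the axis alone.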